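In which ring of atoms do the bonds change in `C[C:4](=[CH2:8])[CH:7]1O[C:5]1(C)[CH3:3]>>C[C:4]([CH3:8])=[CH:7]O[C:5](C)=[CH2:3]`, and what happens at each of them? The steps classed with this one are steps that start from one molecule, taken from two public data sets and computed anew; they share one pattern of bonds with it: a carbon-hydrogen bond forms, a carbon-carbon bond breaks, a carbon-hydrogen bond breaks, two carbon-carbon single bonds become double bonds and a carbon-carbon double bond becomes a single bond. For the class it counts which bonds change and which of them share an atom, nothing else in the molecule; no member has more than 10 non-hydrogen atoms. At the saddle point the reacting atoms form a ring of six atoms: H3, C3, C5, C7, C4 and C8. The reactant is an epoxide, and its three-membered ring consists of C5, C7 and the oxygen. C5 bears a methyl group and C3, a second methyl group, which holds H3. C7 bears one hydrogen and C4, and C4 carries a methyl group and a double bond to the methylene end C8. C3-H3 breaks and the new bond C8-H3 forms, which places H3 on the methylene end. C5-C7 breaks and the epoxide ring opens. C5-C3 rises to a double bond and C4-C7 rises to a double bond, while C8-C4 drops to a single bond. The product is an open-chain ether with a double bond on each side of the oxygen: C3 is now a methylene end on C5, and C8 is now the second methyl group on C4. Measured from the minimum at the reactant end of the path, the two barriers share one level, B3LYP-D3(BJ)/def2-SVP in the gas phase, which also gave geometries and harmonic frequencies; in this class one molecule passes through the saddle point. Zero-point energy is what a molecule's vibrations keep at absolute zero; a barrier takes in its change from starting point to saddle point. This step's barrier is 58.5 kcal/mol in electronic energy and 54.9 kcal/mol with zero-point energy: a correction of -3.6 kcal/mol. The class is counted over 41 steps: their median correction is -4.3 kcal/mol, and four in five of them fall between -5.2 kcal/mol and -3.6 kcal/mol; the step told here lies at the upper end of that range. Taking 4.3 kcal/mol off the electronic barrier of each of these steps gave the one with zero-point energy to within 0.9 kcal/mol in at least four cases in five: the margin to keep. Applied here the rule yields 54.2 kcal/mol, the calculation 54.9 kcal/mol; that leaves 0.7 kcal/mol, which is inside the margin.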